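The forecaster's first thought on seeing the two structures was that the electronic match between them should be extreme. The forecaster reasoned that the dimethylamino nitrogen would push electron density into the four-carbon chain, and that this density should pile up at the terminal carbon remote from the nitrogen. It reasoned that the two cyano groups would pull density out of the other molecule's double bond, so that both of its carbons should be strongly electrophilic. Since that second molecule is symmetric, the forecaster argued that any unevenness between the two new bonds would be set by the amine-bearing chain alone. The bond from the remote terminus was expected to be the more developed one at the saddle point. The bond at the nitrogen-bearing carbon was expected to stay long, because the forecaster thought that positive charge building there would be steadied by the neighbouring lone pair. With such a push and pull, the forecaster concluded that the barrier should be low and that the transition state should come early on the way to the ring.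

Now the structures themselves, with names for the atoms. In the calculation, partner A is `[CH2:7]=[CH:1]/[CH:2]=[CH:5]/N(C)C`, which bears C1, C2, C5 and C7, and partner B is `N#C/[CH:9]=[CH:8]\C#N`, which bears C8 and C9. The dimethylamino group sits on C5, and the chain runs from C5 through C2 and C1 to the methylene end C7. C8 and C9 each carry one cyano group. Two bonds form, C7-C9 and C5-C8, and the product is a cyclohexene, `CN(C)[C@@H:5]1[CH:2]=[CH:1][CH2:7][C@H:9](C#N)[C@@H:8]1C#N`. In the drawn structures C1-C2 rises to a double bond, while C1-C7, C2-C5 and C8-C9 drop to single bonds. The reacting atoms make a ring of six atoms at the transition state, and the approach studied is the endo one.

The question to take up next is how close the carbon atoms have come at the saddle point. For the bond at the methylene end, the optimised structure has C7-C9 measuring 1.99 Å at the transition state. The forecast of 2.05 Å for C7-C9 came out 0.06 Å too long, which counts as a hit. The other contact is at the carbon that carries the amine, where the same geometry shows C5-C8 measuring 2.85 Å. On this distance, the forecast of 2.70 Å for C5-C8 came out 0.15 Å too short, which counts as a hit. For reference, the finished ring has C7-C9 measuring 1.54 Å at the product end of the path and C5-C8 measuring 1.59 Å.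

Distances are one way to look at a bond in the making; the electron count between the atoms is another. A word on definitions: the bond orders are of Wiberg's kind, in the IAO basis and the charges are IAO charges, at B3LYP-D3(BJ)/def2-SVP. By that count, C7-C9 has made 51% of its change in bond order at the transition state, while C5-C8 has made 12% of its change in bond order. The motion across the saddle point has a single imaginary frequency of 460i cm-1, and of the stretching of the two forming bonds in the imaginary mode, C7-C9 makes up 96%. Electrons also move between the two molecules: partner A has given up 0.40 e of charge at the transition state. The frontier orbitals of the separate molecules point the same way, because the gap from the HOMO of partner A to the LUMO of partner B at B3LYP-D3(BJ)/def2-SVP, 1.8 eV, is smaller than the gap from the HOMO of partner B to the LUMO of partner A at B3LYP-D3(BJ)/def2-SVP, 8.3 eV. As for the course of the whole path, the path runs in two stages through a single transition state, with no minimum between them. Averaged over both contacts, the two forming bonds have made 32% of their change in bond order on average at the transition state. That brings up the position of the saddle point along the path: the blind forecast that the transition state would be early holds: the transition state is early.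

What remains is the energy, and a convention is needed for it: barriers are counted from the separated molecules; unless something else is named they are given in electronic energy, in the gas phase, at B3LYP-D3(BJ)/def2-TZVP//B3LYP-D3(BJ)/def2-SVP. The ring closure comes with a -27.3 kcal/mol reaction energy in electronic energy between the separate, relaxed molecules of the two sides at B3LYP-D3(BJ)/def2-TZVP//B3LYP-D3(BJ)/def2-SVP in the gas phase. For the climb to the saddle point the calculation finds a barrier in electronic energy above the separated molecules at B3LYP-D3(BJ)/def2-TZVP//B3LYP-D3(BJ)/def2-SVP in the gas phase that comes to 5.6 kcal/mol. Against this number, the blind forecast of 9.0 kcal/mol for the barrier in electronic energy above the separated molecules at B3LYP-D3(BJ)/def2-TZVP//B3LYP-D3(BJ)/def2-SVP in the gas phase came out 3.4 kcal/mol too high. This step's reaction energy is better taken from ωB97M-V/def2-TZVP, which on the same geometries gives -39.7 kcal/mol.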